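How high is the barrier on each of four paths that make and break the very same bonds? The reaction as drawn for the boat Z-alkene path is `CO[C:1]([O:9][C@@H:2](c1cccc(Cl)c1)[CH:5]=[CH2:6])=[CH2:7]>>CO[C:1](=[O:9])[CH2:7][CH2:6]/[CH:5]=[CH:2]\c1cccc(Cl)c1`. In the reactant, C1 carries a methoxy group, is doubly bonded to the methylene end C7 and singly bonded to O9. O9 is bonded to C2, a carbon that bears a hydrogen, a chlorophenyl ring and C5. C5 is doubly bonded to the second methylene end, C6. C7, C1, O9, C2, C5 and C6 are the reacting atoms, and at the transition state they form a ring of six atoms. Across that ring, C7-C6 forms and O9-C2 breaks. In the same step C1-O9 rises to a double bond, C2-C5 rises to a double bond, C7-C1 drops to a single bond and C5-C6 drops to a single bond. In the product, C1 belongs to an ester group, a chain of two methylene groups, C7 and C6, joins C1 to C5, and the new double bond between C5 and C2 carries the chlorophenyl ring on C2.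

That double bond comes in two forms, `COC(=O)CC/C=C/c1cccc(Cl)c1` as the E-alkene and `COC(=O)CC/C=C\c1cccc(Cl)c1` as the Z-alkene. The ring has two shapes on offer as well: at the saddle point its six atoms lie roughly as in the chair form of cyclohexane or as in its boat form. Two forms and two shapes give the four named paths: boat Z-alkene, chair E-alkene, boat E-alkene and chair Z-alkene. What does the ring shape do to the barrier for a given alkene? What does the alkene geometry do for a given ring shape? And how far have the bonds come at each saddle point?

For that last question, bond orders are Wiberg bond orders in the IAO basis and charges are IAO charges, at B3LYP-D3(BJ)/def2-SVP. The two forming and breaking bonds have made 35% of their change in bond order on average at the transition state of the boat Z-alkene path. The two forming and breaking bonds have made 34% of their change in bond order on average at the transition state of the chair E-alkene path. The two forming and breaking bonds have made 32% of their change in bond order on average at the transition state of the boat E-alkene path. The two forming and breaking bonds have made 33% of their change in bond order on average at the transition state of the chair Z-alkene path. As for the position on the path, the transition state is early in all four paths.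

Now the heights of these saddle points. In what comes next, barriers are counted from the reactant at its lowest located minimum; unless something else is named they are given in electronic energy, in the gas phase, at ωB97M-V/def2-TZVP//B3LYP-D3(BJ)/def2-SVP. For the four paths, in rising order of the barrier in electronic energy above the reactant at its lowest located minimum at ωB97M-V/def2-TZVP//B3LYP-D3(BJ)/def2-SVP in the gas phase: the chair E-alkene path, 22.9 kcal/mol; the boat E-alkene path, 25.0 kcal/mol; the chair Z-alkene path, 26.4 kcal/mol; the boat Z-alkene path, 27.8 kcal/mol. Between the two E-alkene transition states, the chair E-alkene path is favoured over the boat E-alkene path, of the paths computed, and the barrier in electronic energy above the reactant at its lowest located minimum at ωB97M-V/def2-TZVP//B3LYP-D3(BJ)/def2-SVP in the gas phase of the chair E-alkene path lies 2.1 kcal/mol below that of the boat E-alkene path. Turning to the alkene geometry within the chair shape, the barrier in electronic energy above the reactant at its lowest located minimum at ωB97M-V/def2-TZVP//B3LYP-D3(BJ)/def2-SVP in the gas phase of the chair Z-alkene path lies 3.5 kcal/mol above that of the chair E-alkene path. For two paths that differ in both ring shape and alkene geometry, the barrier in electronic energy above the reactant at its lowest located minimum at ωB97M-V/def2-TZVP//B3LYP-D3(BJ)/def2-SVP in the gas phase of the boat Z-alkene path lies 4.9 kcal/mol above that of the chair E-alkene path. Over the four paths the calculation spans a range of 4.9 kcal/mol between the lowest and the highest value of the barrier in electronic energy above the reactant at its lowest located minimum at ωB97M-V/def2-TZVP//B3LYP-D3(BJ)/def2-SVP in the gas phase in the series.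

What sets the transition states apart? Which has come further, C7-C6 or O9-C2? At the transition state of the boat E-alkene path, C7-C6 is less advanced than O9-C2, and at the transition state of the chair E-alkene path, O9-C2 is further along than C7-C6. Likewise, at the transition state of the boat Z-alkene path, C7-C6 is less advanced than O9-C2, and at the transition state of the chair Z-alkene path, C7-C6 is less advanced than O9-C2. How evenly is the change shared between the two bonds? The synchronicity speaks to that: in rising order of the synchronicity at the transition state: the boat E-alkene path, 0.48; the boat Z-alkene path, 0.55, and the chair Z-alkene path, 0.56, and the chair E-alkene path, 0.57, about the same.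

The charges at the bond ends can be set side by side for the E-alkene pair. At the ends of the forming bond the calculation shows C7 with a charge of -0.38 e at the transition state of the boat E-alkene path and C6 with a charge of -0.22 e. Its chair counterpart shows C7 with a charge of -0.37 e at the transition state of the chair E-alkene path and C6 with a charge of -0.23 e. At the ends of the breaking bond stand O9 with a charge of -0.46 e at the transition state of the boat E-alkene path and C2 with a charge of 0.03 e. Its chair counterpart has O9 with a charge of -0.45 e at the transition state of the chair E-alkene path and C2 with a charge of 0.03 e.

A second look at the ring shape comes from the geometries' own level, which shows a 17.2 kcal/mol barrier in electronic energy above the reactant at its lowest located minimum at B3LYP-D3(BJ)/def2-SVP in the gas phase on the chair E-alkene path. Beside it stands an 18.3 kcal/mol barrier in electronic energy above the reactant at its lowest located minimum at B3LYP-D3(BJ)/def2-SVP in the gas phase on the boat E-alkene path.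

There remain the two sides of the reaction as a whole: in rising order of the reaction energy in electronic energy between the separate, relaxed molecules of the two sides at ωB97M-V/def2-TZVP//B3LYP-D3(BJ)/def2-SVP in the gas phase: the boat E-alkene path, -38.0 kcal/mol, and the chair E-alkene path, -38.0 kcal/mol, about the same; the chair Z-alkene path, -36.1 kcal/mol, and the boat Z-alkene path, -35.3 kcal/mol, about the same. Does the reaction energy go along with the barrier here? Among the four paths, in every pair that differs in both, the lower barrier in electronic energy above the reactant at its lowest located minimum at ωB97M-V/def2-TZVP//B3LYP-D3(BJ)/def2-SVP in the gas phase goes with the lower reaction energy between the separate, relaxed molecules of the two sides; in two further pairs the barrier differs though the reaction energy does not.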